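Read from the drawing, the reaction `Cl/[CH:5]=[CH:8]\[CH2:1][O:6][CH:4]=[CH2:3]>>Cl[C@@H:5]([CH2:3][CH:4]=[O:6])[CH:8]=[CH2:1]` starts from an ether whose oxygen, O6, carries two different carbon groups. On one side O6 is bonded to C4, the inner carbon of a vinyl group whose terminal methylene carbon is C3. On the other side O6 is bonded to the methylene carbon C1, and C1 is attached to C8, one carbon of a second alkene. The other carbon of that alkene, C5, bears a chlorine atom and one hydrogen, and the chlorine stands on the same side of the double bond as C1. Chlorine is the one substituent other than hydrogen on the reacting carbons. The atoms C3, C4, O6, C1, C8 and C5 make up an open chain of six atoms, with alkene carbons at both ends. The chain holds double bonds at C3-C4 and C8-C5, and single bonds at C4-O6, O6-C1 and C1-C8.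

The product shows what has to change. C3 and C5 are bonded there, so C3-C5 forms, and O6 has lost its link to C1, so O6-C1 breaks. C4-O6 rises to a double bond, which gives an aldehyde group. C1-C8 rises to a double bond, which gives a vinyl group on C5. C3-C4 and C8-C5 each drop to a single bond. C5 now carries four different groups: chlorine, hydrogen, the vinyl group and the two-carbon chain that ends in the aldehyde. It is a stereocentre, drawn with one configuration. At the transition state the reacting atoms form a ring of six atoms, in a boat shape. How high is the barrier to this boat?

Energies are electronic, at B3LYP-D3(BJ)/def2-SVP; the barrier is counted from the minimum at the reactant end of the path; each number in a solvent rests on single points at the gas-phase geometries and is set against the gas phase; 0.5 kcal/mol or less counts as about the same. For this rearrangement the calculation finds a barrier of 35.3 kcal/mol in the gas phase. Acetonitrile lowers the barrier by 1.2 kcal/mol in the conductor-like model and lowers it by 1.2 kcal/mol in SMD. Toluene lowers the barrier by 0.6 kcal/mol in the conductor-like model and lowers it by 0.9 kcal/mol in SMD. Acetonitrile leaves the barrier 0.6 kcal/mol below where toluene leaves it, both in the conductor-like model. The charges are IAO charges. The labelled atoms are C3, C4, O6, C1, C8 and C5 as drawn: at them C3-C5 forms, O6-C1 breaks, C4-O6 and C1-C8 rise to double bonds, and C3-C4 and C8-C5 drop to single bonds. The labelled atoms bear 0.16 e more charge, whatever its sign, at the transition state than at the reactant end of the path. In every 100 steps computed alike whose labelled atoms bear over 0.10 e more charge, signs aside, at the transition state, acetonitrile in the conductor-like model lowers the barrier in 64, raises it in 16 and leaves it about the same in 20: this step belongs to the 64 with the lower barrier; in SMD acetonitrile lowers this step's barrier.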